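`CC(C)/[CH:4]=[S+:7]/[O-:2].c1coc([CH:8]=[CH2:9])n1>>CC(C)[C@@H:4]1[S:7][O:2][CH2:9][C@H:8]1c1ncco1`

`CC(C)/[CH:4]=[S+:7]/[O-:2].C[CH:8]=[CH2:9]>>CC(C)[C@H:4]1[S:7][O:2][CH2:9][C@@H:8]1C`

Taken from left to right as drawn, the one reaction is a 1,3-dipolar cycloaddition of a sulfine (a thiocarbonyl oxide) to an alkene and so is the other.

Both the oxazol-2-yl member and the methyl member start from the same sulfine: a carbon, C4, carrying an isopropyl group and double-bonded to S7, which in turn carries O2. S7 is drawn with a plus charge and O2 with a minus charge. The other molecule on the left-hand side is an alkene, with the double bond C8-C9 and a bare methylene end at C9. On the right-hand side of each reaction I count one molecule: a ring of five atoms, running C4, S7, O2, C9, C8 and back to C4. Two bonds are new there: C4-C8 forms, and O2-C9 forms. C4-S7 drops to a single bond, C8-C9 drops to a single bond, and both drawn charges are gone. The one group that differs is the substituent on C8: oxazol-2-yl in the oxazol-2-yl member, methyl in the methyl member. On the left-hand side it sits directly on the alkene carbon C8. On the right-hand side it sits directly on the ring carbon C8, an atom whose bonds change.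

Reaction energies are ranked with their signs, the more negative being the lower, and not ranked at 1.0 kcal/mol or less apart; gas phase and electronic energy are common to the four reaction energies; either member's reaction energy is a difference between the separate, relaxed molecules of the two sides: right-hand side less left-hand side; the structures of reactants and products were optimised once, at B3LYP-D3(BJ)/def2-SVP, and both levels use them.

At M06-2X/def2-TZVP the reaction energy of the oxazol-2-yl member is -34.3 kcal/mol and that of the methyl member -36.2 kcal/mol, so that the methyl member lies 1.9 kcal/mol lower.

Taken at ωB97M-V/def2-TZVP, the reaction energy is -34.1 kcal/mol in the oxazol-2-yl member's case and -35.3 kcal/mol in the methyl member's; the methyl member's reaction energy is the lower of the two, by 1.2 kcal/mol.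

Run the methyl member's reaction forwards and the oxazol-2-yl member's backwards, on paper: the energy of that exchange is the methyl member's reaction energy less the oxazol-2-yl member's.

Putting ωB97M-V/def2-TZVP in place of M06-2X/def2-TZVP shifts the oxazol-2-yl member's reaction energy by +0.2 kcal/mol and the methyl member's by +0.9 kcal/mol; that takes the difference from -1.9 kcal/mol to -1.2 kcal/mol: a change of 0.7 kcal/mol.

For 480 pairs from 376 reactions of the class, signs aside, the median is 0.6 kcal/mol for a reaction energy's shift and 0.3 kcal/mol for a difference's change, and 0.7 kcal/mol bounds the change in eight pairs out of ten; a lower member can be named at M06-2X/def2-TZVP in 354 pairs: at ωB97M-V/def2-TZVP the same member is lower in 334, the other in none, and the call is too close in 20; this pair is part of that count.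

For a pair of the class that was not counted, take the difference as it stands at M06-2X/def2-TZVP and use that value at ωB97M-V/def2-TZVP: eight pairs out of ten stay within 0.7 kcal/mol; the ranking is kept in 334 of 354 ranked pairs; single reaction energies are shifted at least twice as much, 0.6 kcal/mol against 0.3 kcal/mol in the median; the 0.7 kcal/mol reflects how the differences scatter, not how accurate either level is.

The rule, applied to this pair, misses by 0.7 kcal/mol, within the 0.7 kcal/mol allowed; at M06-2X/def2-TZVP as at ωB97M-V/def2-TZVP, the lower reaction energy belongs to the methyl member.

How often such an estimate holds was counted on some computed cases of the class; for further cases it may hold less often.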